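Look at the left side of this step: `C[C@:9]1(C(F)(F)F)[CH:3]=[CH:2][C:6]1=O>>C/[C:9](C(F)(F)F)=[CH:3]\[CH:2]=[C:6]=O`. C9 carries a methyl group and a trifluoromethyl group, and its other two bonds run to C3 and to C6. C6 is the carbonyl carbon, double-bonded to its oxygen. C3 and C2 each hold one hydrogen and share the carbon-carbon double bond of the ring. C2 is bonded to C6, so the carbonyl carbon stands between C2 and C9. The ring on the left has four atoms, and the right side shows an open chain with no ring at all.

The step drawn here, read from left to right, is an electrocyclic ring opening of a cyclobutenone to a vinylketene.

Comparing the two sides atom by atom, C6-C9 breaks. C3-C9 rises to a double bond, so the carbon with the methyl and trifluoromethyl groups becomes an alkene carbon. C6-C2 gains double-bond character, and C6 ends up with two double bonds, one to C2 and one to its oxygen. C2-C3 drops to a single bond. Anyone wanting the open chain from this ring will want numbers for this step.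

The setting, unless another is named: electronic energy, B3LYP-D3(BJ)/def2-SVP, the gas phase; a barrier is measured from the minimum at the reactant end of the path. Bond orders are Wiberg bond orders in the IAO basis.

The bond to look at is C6-C9, and in the calculation the point at 5% of the stretch of the path in which the bonds change has an electronic energy at B3LYP-D3(BJ)/def2-SVP in the gas phase of 8.2 kcal/mol above the minimum at the reactant end of the path, with 1.69 Å for C6-C9 (bond order 0.82).

C6 and C9 are the two atoms to keep in view along the path. Where does the change in C6-C9 reach its midpoint? C6-C9 is half changed at 58% of the stretch of the path in which the bonds change. And where does the transition state lie on that stretch? The transition state is reached at 64% of that stretch, and judged by how far the bond changes have come, the transition state is late.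

At that transition state, look again at C6 and C9: the point at 64% of the stretch of the path in which the bonds change has an electronic energy at B3LYP-D3(BJ)/def2-SVP in the gas phase of 26.9 kcal/mol above the minimum at the reactant end of the path, with 2.14 Å for C6-C9 (bond order 0.38). Next, the path goes on beyond the point at 64% of that stretch: the energy there is still 33.7 kcal/mol above the minimum at the product end of the path. The step as a whole carries a -6.8 kcal/mol reaction energy at B3LYP-D3(BJ)/def2-SVP in the gas phase, in electronic energy, between the minima at the two ends of the path.

How high is the barrier to opening this ring? The calculation comes to a barrier of 26.9 kcal/mol at B3LYP-D3(BJ)/def2-SVP in the gas phase, in electronic energy, above the minimum at the reactant end of the path. Right beside it stands a barrier of 30.1 kcal/mol at ωB97M-V/def2-TZVP//B3LYP-D3(BJ)/def2-SVP in the gas phase, in electronic energy, above the minimum at the reactant end of the path.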